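`C[C:5](C)=[CH:6][N+](=O)[O-].C1CC1[C:4](=[O:2])[O:1][OH:9]`

Three bonds have to be made in this step: C5-O9, C6-O9 and H9-O2. Two have to be broken: O9-O1 and O9-H9. The step as drawn is `C[C:5](C)=[CH:6][N+](=O)[O-].C1CC1[C:4](=[O:2])[O:1][OH:9]>>C[C:5]1(C)[C@@H:6]([N+](=O)[O-])[O:9]1.C1CC1[C:4]([OH:2])=[O:1]`. The step drawn here, read from left to right, is an epoxidation of an alkene by a peracid (the Prilezhaev reaction).

Take the left side atom by atom. In the alkene, C5 carries two methyl groups and C6 carries the nitro group and one hydrogen, with a double bond between C5 and C6. In the peracid, C4 carries the cyclopropyl group, O2 is double-bonded to C4, O1 is single-bonded to C4, and O1 is bonded to O9, which holds H9. On the right, O9 is bonded to both C5 and C6, and C5-C6 drops to a single bond. The former H9 now stands on O2, so C4-O2 drops to a single bond and O1-C4 rises to a double bond. The methyl groups, the nitro group and the cyclopropyl group are carried through unchanged as drawn. The drawing leaves the timing of these changes open, and the height of the climb.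

Here the level is B3LYP-D3(BJ)/def2-SVP in the gas phase, energies are told in electronic energy and a barrier is measured from the complex of the two partners, save where something else is named. The charges are IAO charges and the bond orders are of Wiberg's kind, in the IAO basis.

The atoms to watch are O9 with its future partners C5 and C6, and H9 with O2. In the calculation, the point at 4% of the stretch of the path in which the bonds change has an electronic energy at B3LYP-D3(BJ)/def2-SVP in the gas phase of 12.2 kcal/mol above the complex of the two partners, with 2.30 Å for C5-O9 (bond order 0.06), 2.50 Å for C6-O9 (0.04), 1.67 Å for H9-O2 (0.12), 1.00 Å for O9-H9 (0.74), 1.45 Å for O9-O1 (0.93).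

Where does the transition state lie? The transition state is reached at 45% of the stretch of the path in which the bonds change. The path runs in one stage. The climb to it comes to a barrier of 25.5 kcal/mol at B3LYP-D3(BJ)/def2-SVP in the gas phase, in electronic energy, above the complex of the two partners. The same transition state carries a barrier of 35.2 kcal/mol at ωB97M-V/def2-TZVP//B3LYP-D3(BJ)/def2-SVP in the gas phase, in electronic energy, above the complex of the two partners.

How far have the bonds got at that transition state? At the transition state the several forming and breaking bonds stand, on average, at 32% of their change in bond order; under 40% counts as early and over 60% as late, so it is early; the per cent of the stretch measures something else, the place on the way.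

Do the bonds change together or one after the other? Along the path C5-O9 changes before C6-O9. And what of the two bonds at O9 that have to go? Along the path O9-O1 changes before O9-H9. What about H9 itself, with O9-H9 going and H9-O2 coming? Along the path H9-O2 and O9-H9 change together.

H9 and O1 are the atoms to watch next. Then, the point at 76% of the stretch of the path in which the bonds change has an electronic energy at B3LYP-D3(BJ)/def2-SVP in the gas phase of 10.7 kcal/mol above the complex of the two partners, with 1.58 Å for C5-O9 (bond order 0.76), 1.85 Å for C6-O9 (0.63), 1.26 Å for H9-O2 (0.45), 1.26 Å for O9-H9 (0.40), 2.11 Å for O9-O1 (0.16).

The path goes on beyond the point at 76% of that stretch: the energy there is still 62.3 kcal/mol above the minimum at the product end of the path. The step has a reaction energy of -51.6 kcal/mol at B3LYP-D3(BJ)/def2-SVP in the gas phase, in electronic energy, between the minima at the two ends of the path.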